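Look at the groups on the reacting atoms of the one molecule on the left: `[H]/N=[CH:5]\[C:4](N)=[C:2](\N)[NH:9]C>>[H]/N=[CH:5]\[NH:9]C.N[C:4]#[C:2]N`. A class here gathers steps in which the same bonds change; in this step a carbon-nitrogen bond forms, a carbon-carbon bond breaks, a carbon-nitrogen bond breaks and a carbon-carbon double bond becomes a triple bond; its fellow members are steps that start from one molecule, from a public data set, recomputed here. The class takes in which changing bonds share an atom and leaves out all else in a structure; in size the members go up to 10 non-hydrogen atoms. What sits on those atoms, then? C2 and C4 are the two carbons of a drawn carbon-carbon double bond, and neither carries a hydrogen. C4 bears an amino group and C5; C2 bears a second amino group and N9. You can see that N9 is an amine nitrogen with one hydrogen and a methyl group. C5 is an imine carbon: it has one hydrogen and a double bond to a nitrogen that carries its own hydrogen. Which bonds change? C4-C5 breaks, N9-C2 breaks, and a new bond, N9-C5, forms. What shape do the reacting atoms take at the saddle point? N9, C5, C4 and C2 form a ring of four atoms there. And what is new in the products? The N9-C5 bond makes a formamidine, with C5 bearing its hydrogen, its imine nitrogen and N9. In the second molecule, C2-C4 is a triple bond, and each of these two carbons keeps one amino group as its only substituent. On geometries from B3LYP-D3(BJ)/def2-SVP throughout: electronic energies in the gas phase, with barriers from the minimum at the reactant end of the path. Between B3LYP/def2-SVP and B3LYP-D3(BJ)/def2-SVP this step's barrier moves by -0.1 kcal/mol: from 80.5 kcal/mol to 80.4 kcal/mol. Eight of ten of the 56 steps of its class computed alike show a move between -1.1 kcal/mol and +0.5 kcal/mol, with a median of -0.1 kcal/mol: this step lies inside that span. In the median the class hardly moves, by -0.1 kcal/mol: what matters is the allowance; the barrier at B3LYP-D3(BJ)/def2-SVP of a next step computed alike is estimated by its barrier at B3LYP/def2-SVP with the class's median added, give or take 1.0 kcal/mol: the sum lay that near in eight of ten or more of the steps counted. If nothing is added, this step's barrier at B3LYP/def2-SVP is 0.1 kcal/mol off the one at B3LYP-D3(BJ)/def2-SVP; once the median is added the distance is 0.0 kcal/mol (the sum: 80.4 kcal/mol): within the allowance. The 56 steps counted include this step.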